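At the reactant end of the path two molecules stand as drawn, and the whole change is written `C[N-:5][N+:7]#[C:1]c1ccccc1.CC(=O)[C:6]#[CH:3]>>CC(=O)[c:6]1[n:5](C)[n:7][c:1](-c2ccccc2)[cH:3]1`. The one partner, `C[N-:5][N+:7]#[C:1]c1ccccc1`, reacts through a chain of three atoms: N5, which bears a methyl group and the formal negative charge; N7, which bears the formal positive charge; and C1, which is joined to N7 by a triple bond and bears a phenyl group. The other partner, `[CH:3]#[C:6]C(C)=O`, has a triple bond between C3, which bears a hydrogen, and C6, which bears an acetyl group.

As drawn, from left to right, this step is a 1,3-dipolar cycloaddition of a nitrile imine to an alkyne.

The drawn product, `CC(=O)[c:6]1[cH:3][c:1](-c2ccccc2)[n:7][n:5]1C`, shows which atoms must join. C1 is bonded to C3 there, and N5 to C6, so two bonds form: C1-C3 and N5-C6. The product holds a ring of five atoms, two of them nitrogen. Reading round it from C1 one meets C3, C6, N5 and N7, and then C1 again. Both triple bonds of the drawn partners, C1-N7 and C3-C6, become ring bonds. The phenyl group stays on C1, the methyl group on N5 and the acetyl group on C6.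

The structures leave open how high the barrier stands, where the transition state lies, and in what order the two new bonds change. The setting, unless another is named: electronic energy, B3LYP-D3(BJ)/def2-SVP, the gas phase, with a barrier measured from the complex of the two partners. The bond orders are of Wiberg's kind, in the IAO basis and the charges are IAO charges. How far apart are C1 and C3, and N5 and C6, at the opening of the stretch? Once 1% of the stretch of the path in which the bonds change lies behind, the electronic energy at B3LYP-D3(BJ)/def2-SVP in the gas phase has come to 3.0 kcal/mol above the complex of the two partners; C1-C3 measures 2.48 Å (bond order 0.12), N5-C6 measures 2.80 Å (0.05).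

How high is the barrier on this path? The calculation gives a barrier of 3.9 kcal/mol at B3LYP-D3(BJ)/def2-SVP in the gas phase, in electronic energy, above the complex of the two partners. Beside it stands a barrier of 6.8 kcal/mol at ωB97M-V/def2-TZVP//B3LYP-D3(BJ)/def2-SVP in the gas phase, in electronic energy, above the complex of the two partners.

Where does the transition state lie? The transition state lies at 13% of the stretch of the path in which the bonds change. And how far have the two forming bonds changed at that place? At the transition state the two forming bonds stand, on average, at 12% of their change in bond order; under 40% counts as early and over 60% as late, so it is early; the per cent of the stretch measures something else, the place on the way.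

Do the two new bonds change together or one after the other? Along the path N5-C6 lags behind C1-C3. C1-C3 is half changed at 36% of the stretch of the path in which the bonds change, and N5-C6 is half changed at 64% of that stretch. Along the path the bonds change in one stage.

What do the pairs C1 with C3 and N5 with C6 show towards the close of the stretch? Once 75% of the stretch of the path in which the bonds change lies behind, the electronic energy at B3LYP-D3(BJ)/def2-SVP in the gas phase has come to 48.5 kcal/mol below the complex of the two partners; C1-C3 measures 1.50 Å (bond order 1.08), N5-C6 measures 1.85 Å (0.80).

The path goes on beyond the point at 75% of that stretch: the energy there is still 63.0 kcal/mol above the minimum at the product end of the path. For the whole step the calculation finds a reaction energy of -111.5 kcal/mol at B3LYP-D3(BJ)/def2-SVP in the gas phase, in electronic energy, between the minima at the two ends of the path.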